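`C[c:5]1[n:8][n:10][cH:4][n:7][n:6]1.CC(C)(C)[C:2]#[CH:3]>>CC(C)(C)[C:2]1=[CH:3][C@@H:4]2[N:10]=[N:8][C@@:5]1(C)[N:6]=[N:7]2`

`C[c:5]1[n:8][n:10][cH:4][n:7][n:6]1.CC(C)[C:2]#[CH:3]>>CC(C)[C:2]1=[CH:3][C@H:4]2[N:10]=[N:8][C@:5]1(C)[N:6]=[N:7]2`

Read from left to right, both reactions drawn here are of one class: each is a Diels-Alder reaction of an azine with an alkyne.

The single change between the two structures is the group on C2 of the alkyne: the tert-butyl member carries a tert-butyl group there, the isopropyl member an isopropyl group. C2 gains a bond in the reaction, and the varied group stands directly on this reacting atom. C3, the other alkyne carbon, bears a hydrogen atom. One molecule serves as the azine partner in both members: a tetrazine, a six-membered ring of four nitrogen atoms and two carbon atoms. Its carbon C5 bears a methyl group and its carbon C4 a hydrogen atom, and the nitrogen pairs N6-N7 and N8-N10 link these two carbons across the ring. In both members two bonds form, C5-C2 and C4-C3, and no bond is drawn as breaking. C2-C3 drops to a double bond, N6-N7 and N8-N10 each rise to a double bond, and C5-N6, C5-N8, N7-C4 and N10-C4 each drop to a single bond. Each product is a bicyclic adduct whose bridgeheads, C4 and C5, are joined by three two-atom bridges: C2-C3, N6-N7 and N8-N10. The methyl group stays on C5, and the varied group stays on C2, next to that bridgehead.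

No lower barrier is named where the two lie within 1.0 kcal/mol; the numbers compared are electronic energies in the gas phase; the geometries come from B3LYP-D3(BJ)/def2-SVP for both levels; either member's barrier starts from the separated molecules.

At B3LYP-D3(BJ)/def2-SVP the barrier is 18.9 kcal/mol for the tert-butyl member and 14.4 kcal/mol for the isopropyl member; the isopropyl member's is the lower by 4.5 kcal/mol.

The tert-butyl member's barrier stands at 21.8 kcal/mol and the isopropyl member's at 17.3 kcal/mol at B3LYP-D3(BJ)/def2-TZVP; the isopropyl member's is the lower by 4.5 kcal/mol.

Between B3LYP-D3(BJ)/def2-SVP and B3LYP-D3(BJ)/def2-TZVP the two barriers move by +2.9 kcal/mol (the tert-butyl member) and +2.9 kcal/mol (the isopropyl member); the gap, the isopropyl member's barrier less the tert-butyl member's, stays at -4.5 kcal/mol: unchanged to the tenth.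

Over 100 counted pairs, made of 84 reactions of this class, a gap moves by 0.3 kcal/mol in the median where a barrier moves by 2.8 kcal/mol (sizes alone), and by 0.8 kcal/mol or less in eight pairs of ten; taken over the 46 pairs whose gap is called at B3LYP-D3(BJ)/def2-SVP: the same order at B3LYP-D3(BJ)/def2-TZVP in 37, the other order in none, too close to call in 9; this pair is among those counted.

Turning to a further pair of the class, what the gap is at B3LYP-D3(BJ)/def2-SVP serves as the estimate at B3LYP-D3(BJ)/def2-TZVP, and eight of ten stay within 0.8 kcal/mol of that; a single barrier is another matter: its median move, 2.8 kcal/mol, is at least twice the gap's, 0.3 kcal/mol; the 0.8 kcal/mol comes from the spread of the gaps' moves and says nothing of the error of either level.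

The gap of this pair moves by 0.0 kcal/mol, which lies within the 0.8 kcal/mol that covers eight cases of ten; and the order stands: the lower barrier is the isopropyl member's at B3LYP-D3(BJ)/def2-SVP and at B3LYP-D3(BJ)/def2-TZVP.

How often such an estimate holds was counted on some computed cases of the class; for further cases it may hold less often.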